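`CCC[CH2:8][CH2:9][O:5][C:1](SC)=[S:7]>>CCC[CH:8]=[CH2:9].CS[C:1](=[O:5])[SH:7]`

`CS[C:1](=[S:7])[O:5][CH2:9][CH2:8]CC#N>>CS[C:1]([SH:7])=[O:5].N#CC[CH:8]=[CH2:9]`

The two reactions drawn here belong to one class: read from left to right, each is a Chugaev elimination.

The propyl member and the cyanomethyl member share the same reacting core. Each is a xanthate ester: C1 carries a methylthio group and the doubly bonded sulfur S7, and O5 joins C1 to the methylene carbon C9. C9 is bonded to C8, and C8 carries the hydrogen H8. In both reactions the H8-S7 bond forms, while the H8-C8 bond and the C9-O5 bond break, all in the same step. At the transition state, the reacting atoms form a ring of six atoms. C8-C9 rises to a double bond, O5-C1 rises to a double bond, and C1-S7 drops to a single bond. The one change is the group on C8: a plain propyl chain in the propyl member, and a methylene carrying a cyano group in the cyanomethyl member. This group sits directly on a reacting atom, and its own bonds stay as drawn. Both reactions give the same sulfur product, a methyl dithiocarbonate with the former H8 on S7 and O5 double-bonded to C1. The other product is an alkene with a terminal double bond: pentene from the propyl member and allyl cyanide from the cyanomethyl member.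

Both members' barriers are counted from the reactant at its lowest located minimum; no lower barrier is named where the two lie within 1.0 kcal/mol; one set of geometries, from the gas phase, serves both media; the numbers compared are electronic energies at B3LYP-D3(BJ)/def2-SVP.

The propyl member's barrier stands at 38.8 kcal/mol and the cyanomethyl member's at 41.0 kcal/mol in the gas phase: the propyl member has the lower barrier, by 2.2 kcal/mol.

In a conductor-like polarizable continuum model of toluene, the propyl member has a barrier of 38.0 kcal/mol and the cyanomethyl member one of 40.4 kcal/mol: the propyl member has the lower barrier, by 2.4 kcal/mol.

Between the gas phase and the conductor-like model of toluene the two barriers move by -0.8 kcal/mol (the propyl member) and -0.6 kcal/mol (the cyanomethyl member); taken as the cyanomethyl member's barrier less the propyl member's, the gap is +2.2 kcal/mol in the gas phase and +2.4 kcal/mol in the conductor-like model of toluene, a move of 0.2 kcal/mol.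

Over 117 counted pairs, made of 137 reactions of this class, the median size of a barrier's move is 0.8 kcal/mol, that of a gap's move 0.3 kcal/mol; 0.7 kcal/mol or less is the move of eight gaps in ten; counted over the 85 pairs whose gap is called in the gas phase: the same order in the conductor-like model of toluene in 78, the other order in none, too close to call in 7; this pair is among those counted.

Where a further pair of the class comes in, take the gap in the gas phase as the estimate of the gap in the conductor-like model of toluene, usually to within 0.7 kcal/mol; against a gap's 0.3 kcal/mol, a barrier's own median move is 0.8 kcal/mol: twice as much or more; the 0.7 kcal/mol comes from the spread of the gaps' moves and says nothing of the error of the continuum model.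

With 0.2 kcal/mol, the move of this pair's gap lies within the allowance of 0.7 kcal/mol; the pair's order holds: the propyl member has the lower barrier in the gas phase and in the conductor-like model of toluene.

How often such an estimate holds was counted on some computed cases of the class; for further cases it may hold less often.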